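Take the drawing as it stands and read off what sits at the reacting atoms: `C[C:4]#[N+:5][C-:8](c1ccco1)[CH:1]=[C:2](C)[CH3:3]>>C/[CH:4]=[N:5]/[C:8](c1ccco1)=[CH:1]\[C:2](C)=[CH2:3]`. As drawn, from left to right, this step is a [1,6] shift of hydrogen from a methyl group, cis to the dipole on the far carbon of the vinyl group, to the nitrile carbon of a C-vinyl nitrile ylide, giving a 2-azatriene. What does C4 carry in the ylide? It carries a methyl group, and a triple bond joins it to N5, which has a formal plus charge. N5 is also bonded to C8, which has the formal minus charge and bears a furan ring through the ring carbon beside oxygen. C8 is bonded as well to C1, a vinyl carbon with one hydrogen. C2 carries two methyl groups; one of them is C3, and H3 is one of the three hydrogens on C3. Which bonds must change? H3-C3 breaks and H3-C4 forms. Along the chain, C3-C2 rises to a double bond, C2-C1 drops to a single bond, and C1-C8 rises to a double bond. And what do you see in the azatriene? C4 carries the methyl group and the former H3, and its bond to N5 is drawn double; C3 is a methylene end, and both formal charges are gone. The geometries are those optimised in the gas phase, and a solvent model enters by single-point energies on them; as its zero a barrier has the reactant at its lowest located minimum; all barriers rest on electronic energies from B3LYP-D3(BJ)/def2-SVP. In a conductor-like polarizable continuum model of acetonitrile this step's barrier is 12.0 kcal/mol; in the SMD (solvation model based on density) continuum model of acetonitrile it is 12.6 kcal/mol: a change of +0.6 kcal/mol. In the class as counted, 166 steps, the shifts centre on a median of +0.6 kcal/mol, with eight of ten inside +0.5 kcal/mol to +0.8 kcal/mol; this step, itself counted, lies within that span. If a further step of this class is in question, to get the barrier in the SMD model of acetonitrile, add 0.6 kcal/mol to the one in the conductor-like model of acetonitrile; the margin that goes with the estimate is 0.2 kcal/mol (so far does the span reach from its median); the margin speaks of the shift alone and leaves open whether either model is right. Put to this step, the rule gives 12.0 kcal/mol plus 0.6 kcal/mol, or 12.6 kcal/mol: to the tenth the barrier computed in the SMD model of acetonitrile; had nothing been added, 0.6 kcal/mol would lie between the two.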